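Let us begin at the board with what is drawn, and with what sits on the atoms that will react. The alkene is `C/[CH:8]=[CH:7]\CC#N`. C8 bears a methyl group and one hydrogen. C7 bears one hydrogen and a methylene group, and that methylene carries the cyano group, so the cyano group stands one carbon away from C7. The other molecule is `[N-:1]=[N+:2]=[O:3]`, a chain of three atoms: N1 at one end with a formal negative charge, N2 in the middle with a formal positive charge, and O3 at the other end with no formal charge. With the chain and the alkene side by side, the whole step reads `[N-:1]=[N+:2]=[O:3].C/[CH:8]=[CH:7]\CC#N>>C[C@H:8]1[O:3][N:2]=[N:1][C@H:7]1CC#N`.

As drawn, from left to right, this step is a 1,3-dipolar cycloaddition of nitrous oxide to an alkene.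

Two bonds form, O3-C8 and N1-C7. Each end of the chain goes to one alkene carbon: O3 goes to C8, the carbon with the methyl group, and N1 goes to C7, the carbon with the methylene group. C8-C7 drops to a single bond, and O3-N2 drops to a single bond. In the drawn product, the atoms O3, N2, N1, C7 and C8 make a ring of five atoms, with the methyl group still on C8 and the methylene with its cyano group still on C7.

For energies we turn to the calculation, and we fix the convention at once: the level is B3LYP-D3(BJ)/def2-SVP in the gas phase, the energies are given in electronic energy and a barrier is counted from the complex of the two partners, unless something else is named. For the bonds, the charges are IAO charges and the bond orders are of Wiberg's kind, in the IAO basis.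

What are the lengths of O3-C8 and N1-C7 on the climb, and where does the energy stand there? 23% of the way along the stretch of the path in which the bonds change, the electronic energy at B3LYP-D3(BJ)/def2-SVP in the gas phase lies 22.2 kcal/mol above the complex of the two partners; O3-C8 measures 2.29 Å (bond order 0.14), N1-C7 measures 2.24 Å (0.19).

How high is the top of the climb? We find a barrier that comes to 26.2 kcal/mol above the complex of the two partners, in electronic energy at B3LYP-D3(BJ)/def2-SVP in the gas phase. Beside it stands a barrier that comes to 30.3 kcal/mol above the complex of the two partners, in electronic energy at ωB97M-V/def2-TZVP//B3LYP-D3(BJ)/def2-SVP in the gas phase.

Where does the transition state lie along the stretch? The transition state comes at 45% of the stretch of the path in which the bonds change, and judged by how far the bond changes have come, the transition state is early. Along the path the bonds change in one stage.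

Now we return to O3-C8 and N1-C7. 76% of the way along the stretch of the path in which the bonds change, the electronic energy at B3LYP-D3(BJ)/def2-SVP in the gas phase lies 14.7 kcal/mol above the complex of the two partners; O3-C8 measures 1.82 Å (bond order 0.65), N1-C7 measures 1.70 Å (0.80).

At 76% of that stretch the path is not yet at its end: the energy there lies 19.3 kcal/mol above the minimum at the product end of the path. The calculation gives a reaction energy of -4.6 kcal/mol between the minima at the two ends of the path, in electronic energy at B3LYP-D3(BJ)/def2-SVP in the gas phase.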